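The methyl member: `C[c:8]1[cH:7][cH:3]c(=O)o[cH:1]1.Br[C:4]#[CH:5]>>C[C:8]1=[CH:7][C@H:3]2C(=O)O[C@@H:1]1[C:4](Br)=[CH:5]2`. The phenyl member: `O=c1o[cH:1][c:8](-c2ccccc2)[cH:7][cH:3]1.Br[C:4]#[CH:5]>>O=C1O[C@H:1]2[C:8](c3ccccc3)=[CH:7][C@@H:3]1[CH:5]=[C:4]2Br`. As drawn, from left to right, either reaction is a Diels-Alder reaction of a 2-pyrone with an alkyne.

The alkyne is the same in the methyl member and the phenyl member: bromoacetylene, with bromine on C4 and hydrogen on C5. The pyrone core is shared as well. It is a six-membered ring holding one oxygen and a carbonyl group. Going round from the ring oxygen, the atoms run C1, C8, C7, C3 and then the carbonyl carbon. C1 and C3 each carry a hydrogen, and they are the two ends of the diene C3, C7, C8, C1.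

Two bonds form in each reaction, C3-C5 and C1-C4, and no bond breaks as drawn. Inside the ring, C3-C7 drops to a single bond, C8-C1 drops to a single bond, and C7-C8 rises to a double bond. The triple bond C5-C4 becomes a double bond, with the bromine still on C4.

The one group that changes sits on C8: a methyl group in the methyl member, a phenyl ring in the phenyl member. C8 takes part in neither new bond, but it stands directly next to C1, which does. Each product is a bridged bicyclic lactone with C1 and C3 as bridgeheads. Three bridges link them: the ester unit, the C5-C4 alkene carrying bromine, and the C7-C8 alkene carrying the changed group.

The barriers are given in electronic energy, all of them at B3LYP-D3(BJ)/def2-SVP; either member's barrier starts from the separated molecules; gaps of 1.0 kcal/mol or less are left uncalled; the geometries come from the gas phase for both media. In the gas phase the barrier is 17.9 kcal/mol for the methyl member and 16.6 kcal/mol for the phenyl member: the two lie 1.3 kcal/mol apart, and the phenyl member has the lower barrier. The barriers in a conductor-like polarizable continuum model of toluene are 18.4 kcal/mol for the methyl member and 17.0 kcal/mol for the phenyl member: the phenyl member has the lower barrier, by 1.4 kcal/mol. The barriers move by +0.5 kcal/mol for the methyl member and by +0.4 kcal/mol for the phenyl member between the gas phase and the conductor-like model of toluene; the gap between the two, counted as the phenyl member's barrier less the methyl member's, changes from -1.3 kcal/mol to -1.4 kcal/mol, by 0.1 kcal/mol. Among 533 counted pairs that 315 reactions of the class form, barriers move by 0.7 kcal/mol in the median, gaps by 0.2 kcal/mol, each taken without its sign; in eight of ten pairs the gap moves by 0.5 kcal/mol at most; 344 of the pairs have a gap that is called in the gas phase: in the conductor-like model of toluene the order is kept in 320 of these, turned round in none and too close to call in 24; the count takes in this pair too. Turning to a further pair of the class, the estimate of the gap in the conductor-like model of toluene is the gap in the gas phase, to within 0.5 kcal/mol in eight cases of ten; a single barrier is another matter: its median move, 0.7 kcal/mol, is at least twice the gap's, 0.2 kcal/mol; these numbers leave aside how near the continuum model comes to the truth. For this pair the gap's move is 0.1 kcal/mol: within the 0.5 kcal/mol that covers eight cases of ten; the pair's order holds: the phenyl member has the lower barrier in the gas phase and in the conductor-like model of toluene.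

How often such an estimate holds was counted on some computed cases of the class; for further cases it may hold less often.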